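`CC(=O)[N-:1][N+:8](C)=[CH2:9].CC(=O)O[CH:5]=[CH2:6]`

An acetyl group sits on the negatively charged N1 of the first molecule, a methyl group and a methylene carbon, C9, sit on the positively charged N8 next to it, and an acetoxy group sits on C5 of the second molecule, with the methylene carbon C6 as the other end of its double bond: `CC(=O)[N-:1][N+:8](C)=[CH2:9].CC(=O)O[CH:5]=[CH2:6]>>CC(=O)O[C@@H:5]1[CH2:9][N:8](C)[N:1](C(C)=O)[CH2:6]1`. As drawn, from left to right, this step is a 1,3-dipolar cycloaddition of an azomethine imine to an alkene.

The first molecule has a three-atom unit of N1, N8 and C9, with the acetyl carbonyl carbon bonded directly to N1. The second molecule is vinyl acetate. Two bonds form: C9-C5 joins the methylene carbon of the first molecule to the oxygen-bearing carbon of the second, and N1-C6 joins the acylated nitrogen to the methylene end of the alkene. C9-N8 drops to a single bond, and C5-C6 drops to a single bond. N1 and N8 are both neutral in the product, a five-membered ring of C5, C9, N8, N1 and C6 with the two nitrogens adjacent. C5 becomes a stereocentre, with hydrogen, the acetoxy group, C9 and C6 around it, and the product is drawn as one configuration.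

All barriers rest on electronic energies from B3LYP-D3(BJ)/def2-SVP; the structures are the gas-phase ones throughout, and a solvent model is laid on them in single-point calculations; as its zero a barrier has the separated molecules. For this step the calculation gives a barrier of 7.1 kcal/mol in the gas phase and of 9.3 kcal/mol in a conductor-like polarizable continuum model of acetonitrile, a shift of +2.2 kcal/mol with the change of medium. In the class as counted, 221 steps, the shift of the barrier has +3.0 kcal/mol as its median and +1.4 kcal/mol to +5.1 kcal/mol as the span of eight in ten; this step belongs to those counted and lies within that span. Should a further step of the class come up, its barrier in the gas phase plus 3.0 kcal/mol stands for the one in the conductor-like model of acetonitrile, plus or minus 2.1 kcal/mol (so far does the span reach from its median); the margin takes up the spread of the shift: how near a continuum model comes to a real solvent is another matter; more than half of the median shift is margin here (2.1 kcal/mol of 3.0 kcal/mol): the direction carries to a further step, the size much less so. Worked through for this step, 7.1 kcal/mol plus 3.0 kcal/mol equals 10.1 kcal/mol; the barrier computed in the conductor-like model of acetonitrile is 9.3 kcal/mol, a distance of 0.8 kcal/mol, inside the margin; without the 3.0 kcal/mol of the rule the gap is 2.2 kcal/mol. The path computed for this step runs through the exo saddle point.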